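Read the two molecules as drawn. In the diene `Cl/[CH:6]=[CH:7]/[CH:2]=[CH2:9]`, chlorine sits on the terminal carbon C6, while the other terminus, C9, is a plain methylene end. In the alkene partner `N#CCOC(=O)[CH:5]=[CH2:3]`, C5 carries the ester group, whose alkoxy side ends in a cyano group, and C3 is an unsubstituted methylene end.

Which bonds must change to reach `N#CCOC(=O)[C@H:5]1[C@@H:6](Cl)[CH:7]=[CH:2][CH2:9][CH2:3]1`? C9-C3 forms and C6-C5 forms, so a six-membered carbon ring closes in the product. C9-C2 drops to a single bond, C7-C6 drops to a single bond, and C3-C5 drops to a single bond. C2-C7 rises to a double bond. In the product the chlorine-bearing C6 and the ester-bearing C5 are neighbours.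

What does the saddle point look like? At the saddle point the reacting atoms form a ring of six atoms, the diene is s-cis, and the approach is endo. This structure and the minima on both sides were optimised at B3LYP-D3(BJ)/def2-SVP in the gas phase; each of the other levels enters as a single point on those geometries.

How high is the barrier, and how far does the number depend on the level that is named with it? A convention is needed before any energy: what follows is electronic energy at B3LYP-D3(BJ)/def2-SVP in the gas phase wherever nothing else is named, with each barrier counted from the separated molecules.

What part of the barrier at the geometry's own level belongs to the dispersion term? The calculation finds that at B3LYP-D3(BJ)/def2-SVP, in electronic energy, the D3(BJ) dispersion term lowers the barrier, counted from the separated molecules, by 12.5 kcal/mol.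

What does the step to the other functional with its small basis set do? Here, set against B3LYP-D3(BJ)/def2-SVP, M06-2X/6-31G(d)//B3LYP-D3(BJ)/def2-SVP raises the barrier, counted from the separated molecules, by 3.2 kcal/mol, both in electronic energy in the gas phase.

And with the triple-zeta basis set? In that case, set against B3LYP-D3(BJ)/def2-SVP, M06-2X/def2-TZVP//B3LYP-D3(BJ)/def2-SVP raises the barrier, counted from the separated molecules, by 6.9 kcal/mol, both in electronic energy in the gas phase.

Now the barriers themselves, in the same order of levels. At the geometry's own level the step has a barrier of 6.2 kcal/mol in electronic energy above the separated molecules at B3LYP-D3(BJ)/def2-SVP in the gas phase. With the dispersion term left out, the single points yield a barrier of 18.7 kcal/mol in electronic energy above the separated molecules at B3LYP/def2-SVP//B3LYP-D3(BJ)/def2-SVP in the gas phase. Next stands a barrier of 9.4 kcal/mol in electronic energy above the separated molecules at M06-2X/6-31G(d)//B3LYP-D3(BJ)/def2-SVP in the gas phase. The remaining entry is a barrier of 13.1 kcal/mol in electronic energy above the separated molecules at M06-2X/def2-TZVP//B3LYP-D3(BJ)/def2-SVP in the gas phase.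

What does each level say about the energy released on closing the ring? The optimised minima give a reaction energy in electronic energy between the separate, relaxed molecules of the two sides at B3LYP-D3(BJ)/def2-SVP in the gas phase that comes to -48.0 kcal/mol. The same molecules, taken with the dispersion term left out, have a reaction energy in electronic energy between the separate, relaxed molecules of the two sides at B3LYP/def2-SVP//B3LYP-D3(BJ)/def2-SVP in the gas phase that comes to -38.8 kcal/mol. Then comes a reaction energy in electronic energy between the separate, relaxed molecules of the two sides at M06-2X/6-31G(d)//B3LYP-D3(BJ)/def2-SVP in the gas phase that comes to -52.6 kcal/mol. The series closes with a reaction energy in electronic energy between the separate, relaxed molecules of the two sides at M06-2X/def2-TZVP//B3LYP-D3(BJ)/def2-SVP in the gas phase that comes to -46.0 kcal/mol.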